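Let us put the reaction on the board as drawn: `C1CC1[N+:4](=[CH2:9])[O-:1].FC(F)[C:2]1=[CH:5]CCC1>>FC(F)[C@:2]12CCC[C@H:5]1[O:1][N:4](C1CC1)[CH2:9]2`. On the left, a methylene end, C9, is double-bonded to N4, and N4 carries a cyclopropyl group and O1; O1 bears the formal negative charge and N4 the positive one. In the partner, C2 carries a difluoromethyl group and is double-bonded to C5, which carries one hydrogen; these two carbons belong to a ring of five carbons. Reading across to the right, C9-C2 is a new bond and O1-C5 is a new bond, while C9-N4 drops to a single bond and C2-C5 drops to a single bond. The step drawn here, read from left to right, is a 1,3-dipolar cycloaddition of a nitrone to an alkene. The group on the reacting carbon of the ring sits under the dipole's middle atom, and the ring that holds the reacting double bond points away from that atom.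

We locate the saddle point and the minima on both sides at B3LYP-D3(BJ)/def2-SVP, and every other level we use here is a single point on those structures. Three questions now stand on the board. How high does the saddle point lie above the two separated molecules? How much energy separates the two sides of the step? And how far do those two numbers differ from one level to the next?

What follows is electronic energy at B3LYP-D3(BJ)/def2-SVP in the gas phase, with each barrier counted from the separated molecules, wherever nothing else is named. For the climb to the saddle point, the calculation has a barrier that comes to 4.1 kcal/mol above the separated molecules, in electronic energy at B3LYP-D3(BJ)/def2-SVP in the gas phase. For the two sides of the step, we write down a -35.4 kcal/mol reaction energy between the separate, relaxed molecules of the two sides, in electronic energy at B3LYP-D3(BJ)/def2-SVP in the gas phase.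

Next we change the basis set and stay with the same functional. Here the climb comes out as a barrier that comes to 4.1 kcal/mol above the separated molecules, in electronic energy at B3LYP-D3(BJ)/6-31G(d)//B3LYP-D3(BJ)/def2-SVP in the gas phase. Across the step we write a -36.4 kcal/mol reaction energy between the separate, relaxed molecules of the two sides, in electronic energy at B3LYP-D3(BJ)/6-31G(d)//B3LYP-D3(BJ)/def2-SVP in the gas phase. Going from B3LYP-D3(BJ)/def2-SVP to B3LYP-D3(BJ)/6-31G(d)//B3LYP-D3(BJ)/def2-SVP, in electronic energy in the gas phase, moves the barrier, counted from the separated molecules, by 0.0 kcal/mol: the two values count as about the same.

Now we change functional and basis set in one move, and we put the third pair of numbers beside the others. The climb now stands as a barrier that comes to 9.2 kcal/mol above the separated molecules, in electronic energy at ωB97X-D/6-311+G(d,p)//B3LYP-D3(BJ)/def2-SVP in the gas phase. Between the two sides we have a -37.1 kcal/mol reaction energy between the separate, relaxed molecules of the two sides, in electronic energy at ωB97X-D/6-311+G(d,p)//B3LYP-D3(BJ)/def2-SVP in the gas phase. Going from B3LYP-D3(BJ)/def2-SVP to ωB97X-D/6-311+G(d,p)//B3LYP-D3(BJ)/def2-SVP, in electronic energy in the gas phase, raises the barrier, counted from the separated molecules, by 5.1 kcal/mol.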